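`C/[N:6]=[N+:2](\C)[N-:9]C1CC1.C1[CH:4]=[CH:8]1`

The question: which bonds change between the two molecules of this step, what stands at the reacting atoms, and what margin does its computed barrier call for on a further step of its class? Methyl groups sit on N6 and N2, and a cyclopropyl group sits on N9, in the reaction `C/[N:6]=[N+:2](\C)[N-:9]C1CC1.C1[CH:4]=[CH:8]1>>C[N:6]1[N:2](C)[N:9](C2CC2)[C@H:8]2C[C@@H:4]12`. The step drawn here, read from left to right, is a 1,3-dipolar cycloaddition of an azimine to an alkene. In the azimine `C/[N:6]=[N+:2](\C)[N-:9]C1CC1`, the chain N6, N2, N9 carries a double bond between N6 and N2, a formal positive charge on N2 and a formal negative charge on N9. The alkene `[CH:8]1=[CH:4]C1` is cyclopropene: its double bond C4-C8 lies in a three-membered ring, C4 and C8 each carry one hydrogen, and the methylene group of that ring is bonded to both. N6 and N9 are the end atoms of the chain, and each takes up one alkene carbon: N6-C4 forms and N9-C8 forms. N6-N2 drops to a single bond, and C4-C8 drops to a single bond. The formal charges on N2 and N9 are gone in the product `C[N:6]1[C@@H:4]2C[C@@H:8]2[N:9](C2CC2)[N:2]1C`, where N6, N2, N9, C8 and C4 make up a five-membered ring that shares C4-C8 with the three-membered ring. Barriers are heights above the separated molecules; the structures are the gas-phase ones throughout, and a solvent model is laid on them in single-point calculations; the level is B3LYP-D3(BJ)/def2-SVP throughout, and the kind of energy is electronic. This step's barrier is 7.6 kcal/mol in a conductor-like polarizable continuum model of acetonitrile and 7.5 kcal/mol in the SMD (solvation model based on density) continuum model of acetonitrile; the shift with the change of model is -0.1 kcal/mol. Taking the 224 counted steps of the class together, this change of model moves the barrier by -0.7 kcal/mol in the median; -1.2 kcal/mol to -0.3 kcal/mol covers eight of ten steps; this step is one of the counted; it lies above that span. Turning to a further step of this class, its barrier in the conductor-like model of acetonitrile less 0.7 kcal/mol stands for the one in the SMD model of acetonitrile; the margin on that is 0.5 kcal/mol, the span's greatest distance from the median; such a margin leaves each model's own error aside; more than half of the median shift is margin here (0.5 kcal/mol of 0.7 kcal/mol): the direction carries to a further step, the size much less so. This step's barrier by the rule is 7.6 kcal/mol less 0.7 kcal/mol, which is 6.9 kcal/mol; computed in the SMD model of acetonitrile, the barrier is 7.5 kcal/mol, a distance of 0.6 kcal/mol, outside the margin; the barrier in the conductor-like model of acetonitrile, left as it is, lies 0.1 kcal/mol from the value computed in the SMD model of acetonitrile: nearer than the rule's estimate.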